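Question: how does the step `CC(C)C/[N:9]=[CH:8]/[CH:2]=[C:1](/C)[CH3:4]>>CC(C)C[NH:9]/[CH:8]=[CH:2]\[C:1](C)=[CH2:4]` run, and how high is its barrier?

Answer: N9 carries the isobutyl group and is doubly bonded to C8. C8 bears one hydrogen and is joined to C2, and C2 is doubly bonded to C1. C1 carries two methyl groups, and one of them is C4, the carbon that holds H4. The step drawn here, read from left to right, is a [1,5] sigmatropic shift of hydrogen from a methyl group, cis to the imine carbon and facing the lone pair of nitrogen, to the nitrogen of a 1-azadiene, giving a dienamine. The drawing demands that H4-C4 breaks and H4-N9 forms. C4-C1 rises to a double bond and C2-C8 rises to a double bond, while C1-C2 drops to a single bond and C8-N9 drops to a single bond.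

The forecaster reasoned that the shift would be pericyclic and would run in one stage. It reasoned that the breaking bond to C4 and the forming bond to N9 would develop together, with neither leading. The forecaster expected H4 to stand roughly midway between C4 and N9 at the saddle point, so the transition state should lie near the middle. The forecaster reasoned that the barrier would come from the cost of half-breaking a strong carbon-hydrogen bond, which cyclic delocalization should only partly offset. The forecaster argued that the forming nitrogen-hydrogen bond would help a little. The forecaster thought that the isobutyl group on N9 and the methyl group on C1 would do little electronically.

Now to the calculation. What follows is electronic energy at B3LYP-D3(BJ)/def2-SVP in the gas phase, with each barrier counted from the minimum at the reactant end of the path, wherever nothing else is named. By bond order is meant the Wiberg bond order in the IAO basis, by charge the IAO charge. The atoms to watch on the climb are H4, C4 and N9, and at 27% of the stretch of the path in which the bonds change, the electronic energy at B3LYP-D3(BJ)/def2-SVP in the gas phase is 18.8 kcal/mol above the minimum at the reactant end of the path, with H4-N9 at 1.55 Å (bond order 0.20), H4-C4 at 1.19 Å (0.71).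

How high is the saddle point? The calculation gives a barrier of 28.7 kcal/mol above the minimum at the reactant end of the path, in electronic energy at ωB97M-V/def2-TZVP//B3LYP-D3(BJ)/def2-SVP in the gas phase. On the path itself the climb comes out as a barrier of 25.4 kcal/mol above the minimum at the reactant end of the path, in electronic energy at B3LYP-D3(BJ)/def2-SVP in the gas phase. The blind forecast of 36.0 kcal/mol for the barrier in electronic energy above the minimum at the reactant end of the path at B3LYP-D3(BJ)/def2-SVP in the gas phase was 10.6 kcal/mol too high.

Where does the transition state lie? 41% of the stretch of the path in which the bonds change lies before the transition state. The blind forecast that the transition state would be central holds: the two forming and breaking bonds have made 52% of their change in bond order at the transition state, on average: by that measure (under 40% early, over 60% late) it is central; where it lies on the way, in per cent of the stretch, is another measure.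

Do H4-C4 and H4-N9 change together or one after the other? The blind forecast that the two bonds would change together along the path is left without a verdict here. As for H4 itself, H4-N9 reaches half of its change at 41% of the stretch of the path in which the bonds change, and H4-C4 reaches half of its change at 40% of that stretch.

On the descent the eye stays on H4, and at 73% of the stretch of the path in which the bonds change, the electronic energy at B3LYP-D3(BJ)/def2-SVP in the gas phase is 14.3 kcal/mol above the minimum at the reactant end of the path, with H4-N9 at 1.03 Å (bond order 0.79), H4-C4 at 1.80 Å (0.09). From the point at 73% of that stretch the energy has 10.7 kcal/mol yet to fall to the minimum at the product end of the path. The step comes with a 3.6 kcal/mol reaction energy between the minima at the two ends of the path, in electronic energy at B3LYP-D3(BJ)/def2-SVP in the gas phase.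

What of the shape of the path as a whole? The blind forecast that the path would run in one stage holds: along the path the bonds change in one stage.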